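Here is the structure you asked about: `c1cc(cc2C(=O)NS(=O)(=O)N(c12)Cc1ccc2c(c1)cc(/C(=N/[H])N)cc2)[O:9][CH:4]1[CH2:7][CH2:2][N:1](/[C:8](=N/[H])[CH3:5])[CH2:6][CH2:3]1`. You want to know what moves in it and what that motion costs, so walk along it from the amidine end. The amidine group hangs on a naphthalene, and a methylene link runs from there to a ring nitrogen. That nitrogen belongs to a sulfur-containing ring, which holds a sulfonyl group and a carbonyl and is fused to a benzene ring. The benzene ring carries O9, and O9 leads to C4 of a piperidine. Follow that ring round through C3, C6, N1, C2 and C7, then back to C4. On N1 sits C8, which carries the methyl carbon C5 and an imine nitrogen.

What happens here is a piperidine ring moving out of its chair. C4 faces N1 across the ring, and each of them carries a substituent. Both energies and geometries rest on OrbMol v2, which is a neural network potential.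

The drawing leaves some questions open. Where does O9 stand on C4? What shape does the ring reach? Does N1 change its geometry, and does the group on it go along? What does the trip cost?

In the chair, O9 on C4 is equatorial. The ring begins as a chair and ends as a twist-boat. In the chair the total pucker of the ring is 0.56 Å, at the saddle point 0.60 Å, in the twist-boat 0.77 Å. Now look at N1 itself. At the transition state the total of the bond angles around N1 comes to 360°; it is about 350° in the chair and about 355° in the twist-boat. Then look past N1 to C8. The twist about C8-N1 (zero when flat) measures about 5° in the transition structure. The group joined through C8-N1 turns as well.

Gas-phase electronic energy is meant, counted from the starting form. The forward step takes a 7.0 kcal/mol barrier. The path started from a single starting conformer. The end lies 3.9 kcal/mol above the start. The potential approximates ωB97M-V/def2-TZVPD. The twist-boat needs 3.1 kcal/mol for the reverse step. Other ways out of this chair, and the other chair, were not computed.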